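I begin with what the forecaster could see. It saw the two reactants, `N=[C:2]=[CH2:7]` and `C#C[C:8](=O)[CH3:5]`. It saw the product, `[H]/N=[C:2](/[CH2:7][C:8](=O)C#C)[CH3:5]`. It was told which bonds change. It saw no length, no bond order and no energy of the calculation.

I read the structures myself. In the reactants C7 is a methylene end, double-bonded to C2, and C2 is double-bonded to nitrogen. In the other reactant C8 is the carbonyl carbon. It carries the methyl carbon C5 on one side and the ethynyl group on the other. In the product C7 is bonded to C8, and the methyl carbon C5 is bonded to C2. So C7-C8 forms. C5-C2 forms. C5-C8 breaks. C7-C2 drops to a single bond. The four reacting atoms make a ring of four at the saddle point.

Now the forecast. The forecaster reasoned that C7 is the nucleophilic end of its molecule. It thought that C8 would be the natural acceptor, sharpened by the neighbouring alkynyl group. The C7-C8 contact was therefore expected to be close at the transition state. The forecaster judged the methyl transfer to be the hard part. It reasoned that a saturated carbon shifting between two carbons would have no good orbital match. The C5-C2 distance should then be the long one of the two forming bonds. For the barrier, the forecaster argued that the migration is forced and that no lone pair would help the breaking bond. It expected a climb of the kind that thermally forbidden alkyl shifts show. The forecaster thought that this intrinsic cost would keep the transition state from being early, so it expected a central one.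

The RGD1 data set gives the saddle point and the energies: electronic energies at B3LYP-D3/TZVP in the gas phase, each side as the set optimised it, each molecule on its own. Ours, on the set's geometries, are the bond orders (Wiberg, IAO basis) and the IAO charges, at B3LYP-D3(BJ)/def2-SVP. The set assigned the saddle point to this reaction with a trained classifier, and it reports no path followed from it at a DFT level.

I take the geometry before anything else. The bond I ask about is the one to the carbonyl carbon. The optimised saddle point has C7-C8 measuring 1.60 Å at the transition state. On that distance, the forecast of 2.00 Å for C7-C8 came out 0.40 Å too long. The bond order goes with it: I find a C7-C8 bond order of 0.81.

Next the methyl carbon and its new partner. Here the structure shows C5-C2 measuring 2.35 Å. The forecast of 2.20 Å for C5-C2 came out 0.15 Å too short, which counts as a hit. Its bond order is worth a look too, and the calculation gives a C5-C2 bond order of 0.20.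

Then the bond that the methyl carbon gives up. I note C5-C8 measuring 1.94 Å, with a C5-C8 bond order of 0.54. The former double bond of the ring shows a C7-C2 bond order of 1.13.

How far has each bond come? For the two forming bonds: C7-C8 has made 84% of its change in bond order, and C5-C2 has made 20% of its change in bond order. For the breaking bond, C5-C8 has made 46% of its change in bond order. I set the two new bonds side by side: at the transition state, C7-C8 is further along than C5-C2. I commit to the overall figure as well: on average the three forming and breaking bonds stand at 50% of their change in bond order at the transition state. As to where the saddle point stands between the two sides, the blind forecast that the transition state would be central holds: this is a central transition state.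

Only the energies are left. I begin with the two sides of the reaction, and the data set has a -26.6 kcal/mol reaction energy. Next comes a reverse barrier of 89.9 kcal/mol above the product. How high is the forward climb? The answer is a barrier above the separate reactants that comes to 63.3 kcal/mol. Set against that figure, the blind forecast of 54.0 kcal/mol for the barrier came out 9.3 kcal/mol too low.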